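Step notes, groups on the reacting atoms, read straight off the drawing: `C=[CH:3][CH:5]=O.C/[CH:4]=[CH:8]\N>>C=[CH:3][CH:8](N)[CH:4](C)[CH:5]=O`. Its class: steps of two public data sets, computed anew, in which bonds between the same elements form, break and change their order in the same pattern.

The left molecule is acrolein. C5 is the aldehyde carbon: it carries the doubly bonded oxygen and one hydrogen, and a single bond joins it to C3. C3 carries one hydrogen and a double bond to an unlabelled methylene end, and is the inner carbon of a vinyl group. C5-C3 is therefore the bond that links the aldehyde group to the vinyl group. The right molecule is a primary enamine with a double bond between C4 and C8. C4 carries a methyl group and one hydrogen; C8 carries an amino group and one hydrogen. The methyl and amino groups are drawn cis across that double bond. The oxygen, the nitrogen and the methylene end are unlabelled, and their bonds stay as drawn.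

In the same step C5-C3 breaks, C8-C3 forms, C4-C5 forms and C8-C4 drops to a single bond. Read off the drawing, the two ends of the old C5-C3 bond add across the double bond of the enamine: the vinyl carbon C3 bonds to the amino-bearing C8, and the aldehyde carbon C5 bonds to the methyl-bearing C4. At the saddle point the reacting atoms C3, C4, C5 and C8 form a ring of four atoms. The product is one open-chain molecule that holds every atom of both starting molecules: C8 now bears the amino group, the vinyl group and one hydrogen, and C4 bears the methyl group, the aldehyde group and one hydrogen.

The geometries come from B3LYP-D3(BJ)/def2-SVP; the barriers, electronic energies in the gas phase, count from the separated molecules. The barrier of this step: 51.5 kcal/mol at M06-2X/def2-TZVP; 51.5 kcal/mol at ωB97M-V/def2-TZVP; the move, 0.0 kcal/mol. For that change the class's median is +0.1 kcal/mol over 189 steps computed alike; eight of ten lie between -1.0 kcal/mol and +1.5 kcal/mol; this step lies inside that span. The class's median move, +0.1 kcal/mol, is small: what counts on a next step of this class computed alike is the allowance: the barrier at M06-2X/def2-TZVP with the median added came within 1.4 kcal/mol of the barrier at ωB97M-V/def2-TZVP in eight of ten or more of these steps. This step's own sum, 51.6 kcal/mol, misses its barrier at ωB97M-V/def2-TZVP by 0.1 kcal/mol: within the allowance; with nothing added the two barriers lie 0.0 kcal/mol apart; this step is one of the 189 steps counted.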